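In `CC[C:9](C)=[N+:3]=[N-:1]`, C9 carries a methyl group and an ethyl group and is double-bonded to N3, the central nitrogen of the diazo group; N3 bears the formal positive charge and the terminal N1 the formal negative charge. In `NC(=O)[CH:6]=[CH2:8]`, C6 carries one hydrogen and the amide group, and C8, at the other end of the double bond C6-C8, is a methylene end. The product is `CC[C@@:9]1(C)[N:3]=[N:1][CH2:8][C@@H:6]1C(N)=O`. The step drawn here, read from left to right, is a 1,3-dipolar cycloaddition of a diazo compound to an alkene. Two bonds are new on the product side: C9-C6 and N1-C8. C9-N3 drops to a single bond, and C6-C8 drops to a single bond. The product molecule is a ring of five atoms, running C9, N3, N1, C8 and C6, with a double bond between N3 and N1 and no formal charge on either nitrogen. In this ring, C9 is bonded to N3, C6, the methyl group and the ethyl group; C6 is bonded to C9, C8, the amide group and one hydrogen; C8 is a methylene group between N1 and C6. The drawing specifies the configuration at both C9 and C6. One set of geometries, optimised at B3LYP-D3(BJ)/def2-SVP, serves both levels; all energies are electronic energies in the gas phase; reaction energies are differences between the separate, relaxed molecules of the two sides. This step's reaction energy reads -36.8 kcal/mol at B3LYP-D3(BJ)/def2-SVP and -42.9 kcal/mol at ωB97M-V/def2-TZVP: a shift of -6.1 kcal/mol. In this class, with 719 steps counted, the median shift is -5.9 kcal/mol and eight of ten fall between -7.4 kcal/mol and -4.4 kcal/mol; this step is among those counted and lies inside that span. For a further step of this class, take 5.9 kcal/mol off the value at B3LYP-D3(BJ)/def2-SVP, and the result estimates its reaction energy at ωB97M-V/def2-TZVP, allowing 1.5 kcal/mol (how far the span above reaches from its median); that margin is on the change of level alone. On this step: -36.8 kcal/mol less 5.9 kcal/mol gives -42.7 kcal/mol; the calculation at ωB97M-V/def2-TZVP has -42.9 kcal/mol, 0.2 kcal/mol away, inside the margin.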